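Look at the reactant `C[CH:4]([CH3:6])[CH2:2][C:3]#[CH:9]` and read off what sits where. C4 carries a methyl group, the methyl-type carbon C6 with its hydrogen H6, and the methylene carbon C2. C2 leads into the triple bond between C3 and the terminal carbon C9. Count along with me: H6, C6, C4, C2, C3, C9. That is a chain of six atoms, and in the transition state the reacting atoms form a ring of six.

Which bonds must change to reach `[CH2:6]=[CH:4]C` and `[CH2:9]=[C:3]=[CH2:2]`? C9-H6 forms. C6-H6 breaks. C4-C2 breaks. C4-C6 rises to a double bond, C2-C3 rises to a double bond, and the triple bond C3-C9 drops to a double bond. You end with two separate molecules.

What would one expect from the structures alone? The forecaster reasoned that the six-atom cycle needs no intermediate, so all changes should pass through a single transition state. The forecaster expected the barrier to be high, since a carbon-carbon bond and a carbon-hydrogen bond of a plain alkyl group would both have to be given up. It reasoned that the linear alkyne should accept the hydrogen poorly. The forecaster thought that the methyl group on C4 would help somewhat. On the sequence, the light hydrogen was expected to move toward C9 while the cleavage of the heavy carbon-carbon bond would come afterwards. The forecaster argued that the fragmentation should cost much energy, so the transition state should look like the products.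

Now walk the path. Two conventions come in here. On the energies, barriers are counted from the minimum at the reactant end of the path; unless something else is named they are given in electronic energy, in the gas phase, at B3LYP-D3(BJ)/def2-SVP. On the bonds, the bond orders are of Wiberg's kind, in the IAO basis.

Where do the atoms stand near the reactant end? Keep your eye on the distance from H6 to C9 and on the bond that ties C4 to C2: at 6% of the stretch of the path in which the bonds change the electronic energy at B3LYP-D3(BJ)/def2-SVP in the gas phase is 25.0 kcal/mol above the minimum at the reactant end of the path, with C9-H6 at 1.91 Å (bond order 0.05), C6-H6 at 1.09 Å (0.91), C4-C2 at 1.75 Å (0.89).

What should you look at next? Watch the hydrogen between its two carbons, and the gap between C4 and C2, at the top of the profile: at 54% of that stretch the energy is 55.2 kcal/mol, with C9-H6 at 1.32 Å (bond order 0.49), C6-H6 at 1.44 Å (0.42), C4-C2 at 2.15 Å (0.44).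

How high is the top? The calculation gives a barrier of 55.2 kcal/mol in electronic energy above the minimum at the reactant end of the path at B3LYP-D3(BJ)/def2-SVP in the gas phase. Beside it stands a barrier of 62.7 kcal/mol in electronic energy above the minimum at the reactant end of the path at ωB97M-V/def2-TZVP//B3LYP-D3(BJ)/def2-SVP in the gas phase. On the height, the blind forecast of 55.0 kcal/mol for the barrier in electronic energy above the minimum at the reactant end of the path at B3LYP-D3(BJ)/def2-SVP in the gas phase came out 0.2 kcal/mol too low, which counts as a hit.

Does the path have any stop on the way? On its shape, the blind forecast that the path would run in one stage holds: the path runs in one stage.

Where on the path does the top sit? On its position, the forecast that the transition state would be late does not hold: judged by how far the bond changes have come, the transition state is central.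

And how do the three bonds stand at that point? By the calculation, at the transition state, C9-H6, C6-H6 and C4-C2 are about equally far along. On the sequence, the blind forecast that C9-H6 would change before C4-C2 along the path stays open: the calculation does not settle it.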